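Student: Which bonds have to be made, and which ones change, in `[CH2:1]=[N+:5]=[N-:3].COC(=O)[C:9]#[C:6]C(F)(F)F>>COC(=O)[C:9]1=[C:6](C(F)(F)F)[N:3]=[N:5][CH2:1]1`?

Tutor: Two bonds have to be made, C1-C9 and N3-C6, and no bond is drawn as broken. The step drawn here, read from left to right, is a 1,3-dipolar cycloaddition of a diazo compound to an alkyne. The molecule on the left, `[CH2:1]=[N+:5]=[N-:3]`, is diazomethane, a chain of three atoms: C1 carries two hydrogens and is double-bonded to N5, which has the formal positive charge, and N5 is double-bonded to N3, which has the formal negative charge. Its partner, `COC(=O)[C:9]#[C:6]C(F)(F)F`, is an alkyne, with C9 and C6 joined by the triple bond. C9 bears a methyl ester group through its carbonyl carbon, and C6 bears a trifluoromethyl group. The product, `COC(=O)[C:9]1=[C:6](C(F)(F)F)[N:3]=[N:5][CH2:1]1`, has no formal charges and contains a ring of five atoms, in which C1 lies between N5 and C9, and C6 lies between C9 and N3. C1-N5 drops to a single bond, and C9-C6 is drawn as a double bond in the product. Each barrier stands above the separated molecules; nothing was optimised in a solvent model: the gas-phase geometries are kept, and the energy in such a model is computed on them as they are; the barriers told here are electronic energies, all at B3LYP-D3(BJ)/def2-SVP. In a conductor-like polarizable continuum model of acetonitrile this step's barrier is 4.1 kcal/mol; in the SMD (solvation model based on density) continuum model of acetonitrile it is 3.2 kcal/mol; that makes a shift of -0.9 kcal/mol. Looking at all 520 counted steps of this class, a median shift of -0.8 kcal/mol is found, and a span of -1.3 kcal/mol to -0.2 kcal/mol for eight of ten; this step is one of the counted; it lies within that span. Where a further step of this class comes in, to get the barrier in the SMD model of acetonitrile, take 0.8 kcal/mol off the one in the conductor-like model of acetonitrile; the margin on that is 0.6 kcal/mol, the farthest that the span runs from its median; the margin is on the shift alone, not on how true either model is; with 0.6 kcal/mol of margin on 0.8 kcal/mol, eight cases of ten share the sign of the shift, while its size runs from -1.3 kcal/mol to -0.2 kcal/mol. Carried out on this step, the rule gives 4.1 kcal/mol less 0.8 kcal/mol, that is 3.3 kcal/mol, and the calculation in the SMD model of acetonitrile has 3.2 kcal/mol, so that 0.1 kcal/mol lies between the two, inside the margin; without the 0.8 kcal/mol of the rule the gap is 0.9 kcal/mol.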